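`COc1cccc([C:7]2=[C:2](C)[CH2:5]S[CH2:6]2)c1`

Sulfur sits between the two reacting carbons, C5 and C6, and each of them carries two hydrogens. C5 holds H5 and is bonded to C2, which bears a methyl group; C6 holds H6 and is bonded to C7, which bears a methoxyphenyl group. C2 and C7 share the double bond of the ring. As drawn, the step runs `COc1cccc([C:7]2=[C:2](C)[CH2:5]S[CH2:6]2)c1>>COc1cccc(-[c:7]2[c:2](C)[cH:5]s[cH:6]2)c1.[H][H]`. As drawn, from left to right, this step is a loss of dihydrogen from a five-membered ring (a 1,4-elimination across the ring). H5-C5 and C6-H6 break, and H5-H6 forms.

From the structures one would expect the two hydrogens to cross the ring through a single transition state with no intermediate. The forecaster reasoned that the step would still cost energy because H5-C5 and C6-H6 would have to stretch at the same time before H5-H6 paid that cost back. The forecaster argued that the gain of a conjugated ring should pull the transition state toward the reactant end, but that the distortion needed before H5-H6 forms should keep it central. The methyl and methoxyphenyl groups were expected to favour the loss of neither hydrogen. The forecaster judged the difference between the methyl side and the aryl side too small to pull the two transfers apart, so it expected H5-C5 and C6-H6 to lengthen in step while H5-H6 forms.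

For the calculation, the level is B3LYP-D3(BJ)/def2-SVP in the gas phase, the energies are given in electronic energy and a barrier is counted from the minimum at the reactant end of the path, unless something else is named. Throughout, bond orders are Wiberg bond orders in the IAO basis.

Where does the transition state lie on the path? 36% of the stretch of the path in which the bonds change lies before the transition state. At the two hydrogens H5 and H6, the point at 36% of the stretch of the path in which the bonds change has an electronic energy at B3LYP-D3(BJ)/def2-SVP in the gas phase of 59.5 kcal/mol above the minimum at the reactant end of the path, with 1.03 Å for H5-H6 (bond order 0.44), 1.55 Å for H5-C5 (0.44), 1.54 Å for C6-H6 (0.45). How far have the bonds gone at this saddle point? The blind forecast that the transition state would be central holds: the three forming and breaking bonds have made 50% of their change in bond order at the transition state, on average: by that measure (under 40% early, over 60% late) it is central; where it lies on the way, in per cent of the stretch, is another measure. Do H5-C5 and C6-H6 change one after the other? The blind forecast that the two bonds would change together along the path holds: along the path H5-C5 and C6-H6 change together. Along the path H5-C5 and H5-H6 change together. The profile as a whole: the blind forecast that the path would run in one stage holds: the path runs in one stage.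

How high is the saddle point? The calculation gives a barrier that comes to 62.8 kcal/mol above the minimum at the reactant end of the path, in electronic energy at ωB97M-V/def2-TZVP//B3LYP-D3(BJ)/def2-SVP in the gas phase. Beside it stands a barrier that comes to 59.5 kcal/mol above the minimum at the reactant end of the path, in electronic energy at B3LYP-D3(BJ)/def2-SVP in the gas phase. The blind forecast of 47.0 kcal/mol for the barrier in electronic energy above the minimum at the reactant end of the path at B3LYP-D3(BJ)/def2-SVP in the gas phase was 12.5 kcal/mol too low.

The atoms to look at next are H5 and H6 once more: the point at 98% of the stretch of the path in which the bonds change has an electronic energy at B3LYP-D3(BJ)/def2-SVP in the gas phase of 34.5 kcal/mol above the minimum at the reactant end of the path, with 0.77 Å for H5-H6 (bond order 0.93), 2.15 Å for H5-C5 (0.04), 2.14 Å for C6-H6 (0.05). At 98% of that stretch the path is not yet at its end: the energy there lies 19.5 kcal/mol above the minimum at the product end of the path. The step has a reaction energy of 15.0 kcal/mol between the minima at the two ends of the path, in electronic energy at B3LYP-D3(BJ)/def2-SVP in the gas phase.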